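`COC(OC)[CH2:9][C:4](=O)[N:5]=[N+:2]=[N-:8]`

On seeing the structures, the forecaster pictured a bridged transition state with C9 sitting between C4 and N5. The step drawn here, read from left to right, is a Curtius rearrangement. In the reactant `COC([CH2:9][C:4](=O)[N:5]=[N+:2]=[N-:8])OC`, C9 is a methylene carbon joined to the carbonyl carbon C4 and to a carbon that carries two methoxy groups. C4 also bears the three-nitrogen chain N5, N2, N8, with N5 as the atom on C4 and N8 at the free end. In the drawing N2 carries the formal positive charge and N8 the formal negative charge. The drawn products are `COC([CH2:9][N:5]=[C:4]=O)OC` and dinitrogen, `[N:2]#[N:8]`. Reading the two sides against each other, C9-N5 forms, C9-C4 breaks and N5-N2 breaks. C4 keeps its oxygen on both sides, and in the product N5 stands between C9 and C4. On the product side C4-N5 is drawn as a double bond and N2-N8 as a triple bond. The acetal carbon and its two methoxy groups take no part in the bonds that change.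

The forecaster mistakenly reasoned that the two ether oxygens would give C9 some electron donation in the bridging geometry; they are separated from C9 by the saturated acetal carbon and withdraw inductively instead. That supposed donation was expected to ease the shift a little. Loss of dinitrogen and the developing cumulated end group should give a large driving force. The forecaster judged that stretching N5-N2 and bending the azide would still carry an intrinsic cost. That cost was expected to set the height of the barrier for this substrate. At the saddle point C9-C4 should be well elongated. N5-N2 should be stretched too. The forecaster inferred that N5-N2 would be largely broken there. The forecaster pictured C4 and N5 already developing the linear cumulated arrangement at that point. The forecaster assumed that breaking of the azide would lead and that the migration would be midway. The forecaster concluded that the transition state would be central.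

How high is the climb from the reactant to the saddle point? The level is ωB97M-V/def2-TZVP//B3LYP-D3(BJ)/def2-SVP in the gas phase and the energies are given in electronic energy, unless something else is named; a barrier is counted from the reactant at its lowest located minimum. Keeping the structures of the saddle point and of the minima on both sides as B3LYP-D3(BJ)/def2-SVP gave them, the barrier in electronic energy above the reactant at its lowest located minimum in the gas phase is 35.9 kcal/mol at B3LYP-D3(BJ)/def2-SVP, 30.1 kcal/mol at M06-2X/6-311+G(d,p), 32.6 kcal/mol at M06-2X/6-31G(d), 31.9 kcal/mol at ωB97X-D/6-311+G(d,p) and 27.6 kcal/mol at ωB97M-V/def2-TZVP. The blind forecast of 27.0 kcal/mol for the barrier in electronic energy above the reactant at its lowest located minimum at ωB97M-V/def2-TZVP//B3LYP-D3(BJ)/def2-SVP in the gas phase was 0.6 kcal/mol too low, which counts as a hit. For the step as a whole the calculation gives a reaction energy of -52.8 kcal/mol in electronic energy between the separate, relaxed molecules of the two sides at ωB97M-V/def2-TZVP//B3LYP-D3(BJ)/def2-SVP in the gas phase. One further question concerns a surrounding continuum. Going from the gas phase to a conductor-like polarizable continuum model of acetonitrile at B3LYP-D3(BJ)/def2-SVP, in electronic energy, lowers the barrier, counted from the reactant at its lowest located minimum, by 1.3 kcal/mol. Going from the gas phase to the SMD (solvation model based on density) continuum model of acetonitrile at B3LYP-D3(BJ)/def2-SVP, in electronic energy, moves the barrier, counted from the reactant at its lowest located minimum, by 0.8 kcal/mol, which counts as about the same.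

With the energies in place, the question moves to the three bonds that form or break. The carbon-carbon link runs from a C9-C4 distance of 1.51 Å at the reactant end of the path to a C9-C4 distance of 1.59 Å at the transition state. The forecast of 1.95 Å for C9-C4 was 0.36 Å too long. On the nitrogen side the path goes from an N5-N2 distance of 1.24 Å at the reactant end of the path to an N5-N2 distance of 1.83 Å at the transition state. The forecast of 1.70 Å for N5-N2 was 0.13 Å too short, which counts as a hit. The new contact comes in with a C9-N5 distance of 2.17 Å, and the path ends with a C9-N5 distance of 1.43 Å at the product end of the path.

The motion across the saddle point has a single imaginary frequency of 510i cm-1. Of the stretching of the three forming and breaking bonds in the imaginary mode, N5-N2 makes up 74%. Of the stretching of the three forming and breaking bonds in the imaginary mode, C9-N5 makes up 22%. Of the stretching of the three forming and breaking bonds in the imaginary mode, C9-C4 makes up 4%.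

How far has each bond moved by then? Bond orders give a second measure of the same changes, and charges a third. The charges are IAO charges and the bond orders are of Wiberg's kind, in the IAO basis, at B3LYP-D3(BJ)/def2-SVP. The saddle point shows C9-N5 with a bond order of 0.17 at the transition state, C4-N5 with a bond order of 1.46 and N2-N8 with a bond order of 2.89. The bond order of N5-N2 at the transition state, 0.44, is smaller than that of C9-C4, 0.78. The charges on the azide chain come next. N2 goes from 0.36 e on N2 at the reactant end of the path to 0.13 e on N2 at the transition state. N5 goes from -0.31 e on N5 at the reactant end of the path to -0.24 e on N5 at the transition state. N5-N2 stands at 69% of its change in bond order. C9-C4 stands at 20% of its change in bond order. C9-N5 stands at 16% of its change in bond order. On average the three forming and breaking bonds stand at 35% of their change in bond order. The blind forecast that the transition state would be central does not hold: the saddle point is early.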